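Note to self, start with what hangs on the chain in the drawn step: `C[Si](C)(C)[C:3](=[CH2:4])[N-:6][N+:1]#[C:8]C>>C[Si](C)(C)[C:3]1=[N:6][N:1]=[C:8](C)[CH2:4]1`. As drawn, from left to right, this step is a 1,5-electrocyclisation of an N-vinyl nitrile imine.

The reactant is open-chain, with the atoms C4, C3, N6, N1 and C8 in a row. C3 carries the trimethylsilyl group: silicon is joined directly to C3, with three methyl groups on the silicon. C3 has no hydrogen, and its other two neighbours are C4 and N6. C4 is a bare methylene end, with two hydrogens and a double bond to C3. C8, at the other end of the row, carries one methyl group and is triple-bonded to N1. The formal charges sit in the middle of the row: N6 is minus, N1 is plus, and a single bond joins the two nitrogens. Neither nitrogen bears a substituent beyond its neighbours in the row.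

Now the changes, all in the same step. The new bond is C8-C4, which joins the two ends of the row. C3-C4 drops to a single bond. N6-C3 rises to a double bond. C8-N1 drops to a double bond. N6-N1 is drawn single on both sides.

The product is neutral as drawn, a five-membered ring of three carbons and two nitrogens. Each of C3 and C8 now has a double bond to a ring nitrogen. C3 still bears the trimethylsilyl group and C8 the methyl group, and C4 is the ring methylene between them, with its two hydrogens.

Barriers from the reactant at its lowest located minimum, in electronic energy, in the gas phase, on geometries optimised at B3LYP-D3(BJ)/def2-SVP. This step's barrier is 17.4 kcal/mol at M06-2X/def2-TZVP and 13.6 kcal/mol at ωB97M-V/def2-TZVP: it moves by -3.8 kcal/mol. Among the 52 steps of its class computed alike the median move is -4.8 kcal/mol; between -5.1 kcal/mol and -3.7 kcal/mol lie eight of ten: this step lies inside that span. Add the class's median to a barrier at M06-2X/def2-TZVP: in eight of ten or more of these steps the sum lay within 1.1 kcal/mol of the barrier at ωB97M-V/def2-TZVP; on a next step of the class allow for as much. For this step too the sum came within the allowance: 12.6 kcal/mol, 1.0 kcal/mol from its barrier at ωB97M-V/def2-TZVP; without the median added the miss is 3.8 kcal/mol; this step is itself among the 52 steps counted.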